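`[CH:4]#[CH:6].CC(C)C[S:1][OH:8]`

S1 in `CC(C)C[S:1][OH:8]` bears an isobutyl group through its methylene carbon, and also a hydroxyl group, O8 with H8 on it: this is the sulfenic acid. Its partner `[CH:4]#[CH:6]` is ethyne, where C4 and C6 each bear one hydrogen and no other group. The reaction as drawn is `[CH:4]#[CH:6].CC(C)C[S:1][OH:8]>>CC(C)C[S@@:1]([CH:6]=[CH2:4])=[O:8]`. As drawn, from left to right, this step is a syn addition of a sulfenic acid to an alkyne over five centres, giving the vinyl sulfoxide. Two bonds form and one breaks: O8-H8 breaks, C4-H8 forms and C6-S1 forms. C4-C6 drops to a double bond. In `CC(C)C[S@@:1]([CH:6]=[CH2:4])=[O:8]` the new bonds give C6 a bond to S1 and C4 a bond to H8, while O8 bears no hydrogen and is drawn double to S1, which is drawn as a defined stereocentre. Barriers from the separated molecules, in electronic energy, in the gas phase, on geometries optimised at B3LYP-D3(BJ)/def2-SVP. This step's barrier reads 7.6 kcal/mol at B3LYP-D3(BJ)/def2-SVP and 8.9 kcal/mol at B3LYP-D3(BJ)/def2-TZVP, a move by +1.3 kcal/mol. Eight of ten of the 338 steps of its class computed alike show a move between +1.2 kcal/mol and +2.8 kcal/mol, with a median of +1.7 kcal/mol: this step lies inside that span. For a next step computed alike, put the B3LYP-D3(BJ)/def2-TZVP barrier at the B3LYP-D3(BJ)/def2-SVP barrier plus the class's median, allowance 1.1 kcal/mol: it held in eight of ten or more of these steps. Before anything is added, this step's two barriers stand 1.3 kcal/mol apart; the sum with the median is 9.3 kcal/mol, 0.4 kcal/mol the distance left: within the allowance. This step is one of the 338 steps counted.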